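`COc1ccccc1[C:6]([S:9][CH2:4][CH:5]=[CH2:3])=[CH2:7]`

Notes to self: read the structures before anything else. C6 carries the ortho-methoxyphenyl ring, a double bond to the methylene end C7, and S9. S9 links C6 to the allyl chain, whose C4 is bonded to sulfur, with C5 in the middle and the terminal methylene C3 at the other end. The reaction as drawn: `COc1ccccc1[C:6]([S:9][CH2:4][CH:5]=[CH2:3])=[CH2:7]>>COc1ccccc1[C:6](=[S:9])[CH2:7][CH2:3][CH:5]=[CH2:4]`. C7-C3 forms and S9-C4 breaks. In the same step C6-S9 rises to a double bond and C4-C5 rises to a double bond, while C7-C6 drops to a single bond and C5-C3 drops to a single bond. As drawn, from left to right, this step is a Claisen-type [3,3]-sigmatropic rearrangement of an allyl vinyl or allyl aryl ether, sulfide or amine. Bond orders are Wiberg bond orders in the IAO basis.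

From these structures one would expect a single continuous stage. The forecaster reasoned that sulfur would make the breaking bond long and soft. It reasoned that both partial bonds would then be well developed in one transition state. The forecaster judged that a thioketone would be much less stable than a carbonyl analogue, so the step should be only mildly exothermic and the transition state should sit near the middle of the path. The forecaster argued that sulfur would release its allyl group readily, so S9-C4 should run slightly ahead of C7-C3. The forecaster expected the aryl group on C6 to conjugate with the emerging carbon-sulfur double bond. It guessed that the barrier would fall below that of the oxygen analogue.

Now the path. Unless the sentence names something else, read every energy as electronic energy at B3LYP-D3(BJ)/def2-SVP in the gas phase and every barrier as measured from the minimum at the reactant end of the path. Watch the distance C7-C3 and the bond S9-C4: at 3% of the stretch of the path in which the bonds change, the electronic energy at B3LYP-D3(BJ)/def2-SVP in the gas phase is 6.3 kcal/mol above the minimum at the reactant end of the path, with C7-C3 at 2.72 Å (bond order 0.05), S9-C4 at 1.90 Å (0.90). S9, C4, C5, C3, C7 and C6 make up the ring of six reacting atoms, and at the saddle point they lie in a chair.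

Where does the transition state lie on this stretch? 46% of the stretch of the path in which the bonds change lies before the transition state. On its position: the blind forecast that the transition state would be central holds: at the transition state the two forming and breaking bonds stand, on average, at 47% of their change in bond order; under 40% counts as early and over 60% as late, so it is central; the per cent of the stretch measures something else, the place on the way.

Do S9-C4 and C7-C3 change together or one after the other? At the transition state, S9-C4 and C7-C3 are about equally far along. Taking each bond alone, S9-C4 has made half of its change by 46% of the stretch of the path in which the bonds change, and C7-C3 has made half of its change by 48% of that stretch. As for the sequence, the blind forecast that S9-C4 would change before C7-C3 along the path stays open: the calculation does not settle it. The forecast that the path would run in one stage holds: the path runs in one stage.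

How high is the transition state? The calculation gives a barrier that comes to 26.5 kcal/mol in electronic energy above the minimum at the reactant end of the path at ωB97M-V/def2-TZVP//B3LYP-D3(BJ)/def2-SVP in the gas phase. Beside it stands a barrier that comes to 19.1 kcal/mol in electronic energy above the minimum at the reactant end of the path at B3LYP-D3(BJ)/def2-SVP in the gas phase. The blind forecast of 24.0 kcal/mol for the barrier in electronic energy above the minimum at the reactant end of the path at B3LYP-D3(BJ)/def2-SVP in the gas phase lies 4.9 kcal/mol over the calculated value.

Now C7-C3 and S9-C4 once more: at 73% of the stretch of the path in which the bonds change, the electronic energy at B3LYP-D3(BJ)/def2-SVP in the gas phase is 7.5 kcal/mol above the minimum at the reactant end of the path, with C7-C3 at 1.67 Å (bond order 0.87), S9-C4 at 2.54 Å (0.16). From the point at 73% of that stretch the energy has 13.2 kcal/mol yet to fall to the minimum at the product end of the path. The step has a reaction energy that comes to -5.7 kcal/mol in electronic energy between the minima at the two ends of the path at B3LYP-D3(BJ)/def2-SVP in the gas phase.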